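I start with what is drawn. Here is one reaction: `C[Si](C)(C)/[CH:7]=[CH:2]/[CH2:4][B:1](Cl)Cl>>C[Si](C)(C)[C@H:7]([CH:2]=[CH2:4])[B:1](Cl)Cl`. Here is its partner: `Fc1cccc(/[CH:7]=[CH:2]/[CH2:4][B:1](Cl)Cl)c1>>Fc1cccc([C@H:7]([CH:2]=[CH2:4])[B:1](Cl)Cl)c1`. B1 carries two chlorine atoms and sits on C4. C4 is joined to C2, and C2 is double-bonded to C7. C7 bears the trimethylsilyl group in one member and the 3-fluorophenyl group in the other. Nothing else differs.

Now the bonds. B1-C7 forms and B1-C4 breaks. C2-C7 drops to a single bond and C4-C2 rises to a double bond. Boron moves from C4 to C7 across the three-carbon chain. The group I am changing sits directly on a reacting atom, the carbon that gains boron.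

What would that group do? The forecaster reasoned that the 3-fluorophenyl ring would conjugate strongly with the alkene in the reactant. It expected that conjugation to be largely lost at the transition state. The forecaster thought the trimethylsilyl group would conjugate only weakly with the alkene. The forecaster argued that silicon would stabilize carbanion-like character in the allyl fragment at the transition state. The forecaster concluded that the trimethylsilyl member would have the lower barrier. The forecaster guessed a size for the gap too.

What follows is electronic energy at ωB97M-V/def2-TZVP on geometries from B3LYP-D3(BJ)/def2-SVP in the gas phase, with each barrier counted from the reactant at its lowest located minimum, wherever nothing else is named. The blind forecast that the trimethylsilyl member would have the lower barrier holds: the barrier in electronic energy above the reactant at its lowest located minimum at ωB97M-V/def2-TZVP//B3LYP-D3(BJ)/def2-SVP in the gas phase for the trimethylsilyl member, 19.0 kcal/mol, is lower than that for the 3-fluorophenyl member, 22.6 kcal/mol. As for the gap, the blind forecast of 2.5 kcal/mol for the gap by which the trimethylsilyl member would lie below the other, both barriers taken in electronic energy above the reactant at its lowest located minimum at ωB97M-V/def2-TZVP//B3LYP-D3(BJ)/def2-SVP in the gas phase, came out 1.1 kcal/mol too small, which counts as a hit. I set the two barriers side by side once more. The barrier in electronic energy above the reactant at its lowest located minimum at ωB97M-V/def2-TZVP//B3LYP-D3(BJ)/def2-SVP in the gas phase of the 3-fluorophenyl member lies 3.6 kcal/mol above that of the trimethylsilyl member.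

Next, the transition states. Bond orders are Wiberg bond orders in the IAO basis, at B3LYP-D3(BJ)/def2-SVP. The group stands on C7. The next bond to ask about is B1-C7. B1-C7 at the transition state of the trimethylsilyl member, 1.77 Å, and that bond at the transition state of the 3-fluorophenyl member, 1.76 Å, are about the same. The share of its change in bond order that B1-C7 has made at the transition state of the 3-fluorophenyl member, 65%, is larger than that at the transition state of the trimethylsilyl member, 58%.

Now B1-C4, the bond that breaks. B1-C4 at the transition state of the 3-fluorophenyl member, 1.90 Å, is longer than that bond at the transition state of the trimethylsilyl member, 1.84 Å. How far has it come? B1-C4 has covered 43% of the way to its product bond order at the transition state of the trimethylsilyl member. B1-C4 has covered 48% of the way to its product bond order at the transition state of the 3-fluorophenyl member.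

I take each member on its own. B1-C7 is further along than B1-C4 at the transition state of the trimethylsilyl member. At the transition state of the 3-fluorophenyl member, B1-C4 is less advanced than B1-C7. On the place of the saddle point along the path, the transition state is central in both members.

Where does the step end? The reaction energy in electronic energy between the reactant and the product, each at its lowest located minimum at ωB97M-V/def2-TZVP//B3LYP-D3(BJ)/def2-SVP in the gas phase for the 3-fluorophenyl member, 4.5 kcal/mol, is higher than that for the trimethylsilyl member, -4.9 kcal/mol.

One check remains. The barrier in electronic energy above the reactant at its lowest located minimum at B3LYP-D3(BJ)/def2-SVP in the gas phase for the 3-fluorophenyl member, 26.1 kcal/mol, is higher than that for the trimethylsilyl member, 21.2 kcal/mol.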